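The structure to read is `[c:7]1([c:3](ccc[cH:4]1)-[c:8]1[nH]nn[n:9]1)-[n:6]1[cH:10]cc2[c:11]1[cH:5]cc(c2)CN1C(=O)C2(N=C1CCCCC)CCCC2`. Start at the free end of the pentyl chain, which joins a five-membered ring holding a carbon-nitrogen double bond and a carbonyl group. That ring shares one carbon with a cyclopentane ring, and its other nitrogen carries a methylene bridge. The bridge leads to the six-membered ring of an indole, whose nitrogen N6 bonds to C7 of a benzene ring, and C3 of that benzene ring carries a tetrazole through C8. The moving part is the bond N6-C7. No bond forms or breaks: this is the passage of two linked aromatic rings through one plane. Of the four atoms beside the axis, C11 belongs to a fused ring, C10 bears a hydrogen, C3 bears an aryl ring and C4 bears a hydrogen. In the flat form C11 lines up with C4, and C10 with C3.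

The forecaster began with the starting form, which it judged strongly twisted: the tetrazole on C3 crowded the C10-H10 edge, while H4 on C4 met H5 beside C11. It suspected that the hydrogen on the tetrazole nitrogen leaned over the electron-rich indole face in a weak attraction, favouring a large twist, yet it stopped short of a perpendicular start, as conjugation of the N6 lone pair with the benzene ring still pulled toward flatness. For the flat form, it reasoned that the tetrazole passed the smaller C10-H10 edge, and that the five-membered ring splayed its substituents outward, which made this contact milder than between two six-membered rings. The tetrazole, it thought, had to turn almost perpendicular to its benzene ring and bend away, giving up conjugation and any attraction to the indole face. Meanwhile H4 and H5 clashed on the other side, and angle bending at C7, C3 and N6 relieved part of the strain. It therefore likened the case to a singly ortho-substituted biaryl with some relief from the five-membered ring, and settled on a moderate barrier.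

Both energies and geometries rest on OrbMol v2, a neural network potential. The geometry comes first. At the saddle point the twist of one ring against the other comes to 3°; it is about 80° at the start and about 70° at the end. The torsion angle C11-N6-C7-C3 measures 178° at the saddle point. N6-C7 stays at 1.42 Å throughout. Where C11 passes C4, the nearest approach is H5···H4 at 1.69 Å. Where C10 passes C3, H10···C8 closes to 2.15 Å in the transition structure. C3-C8 turns as well on the way. On the twist at the start the forecaster offered 65°, which is about 15° too narrow.

The energy comes next. The scale is gas-phase electronic energy, from the starting minimum. The passage has a 16.3 kcal/mol barrier. The path started from one initial conformer. Counted from the start, the final form is 3.0 kcal/mol higher. The same path gives a barrier of 13.3 kcal/mol for the way back. The potential imitates ωB97M-V with def2-TZVPD. On the barrier the forecaster offered 10.0 kcal/mol, which is 6.3 kcal/mol too low. Only this passage was computed, not the one that brings C11 past C3.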